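`C/[CH:8]=[CH:7]/[CH2:3][O:5]/[CH:4]=[CH:1]\CC#N>>C[C@H:8]([CH:7]=[CH2:3])[C@H:1](CC#N)[CH:4]=[O:5]`

`C/[CH:8]=[CH:7]/[CH2:3][O:5]/[CH:4]=[CH:1]\C1CC1>>C[C@H:8]([CH:7]=[CH2:3])[C@H:1](C1CC1)[CH:4]=[O:5]`

The two reactions drawn here belong to one class: read from left to right, each is a Claisen-type [3,3]-sigmatropic rearrangement of an allyl vinyl or allyl aryl ether, sulfide or amine.

Same in both: the reacting chain of six atoms, C1, C4, O5, C3, C7 and C8. The reactant of the cyanomethyl member and that of the cyclopropyl member are each an allyl vinyl ether. O5 links an allyl part, C3 to C7 to C8, with its double bond between C7 and C8 and a methyl group on C8, to a vinyl part with its double bond between C4 and C1. In the same step, in both, C1-C8 forms and O5-C3 breaks. C4-O5 rises to a double bond, C3-C7 rises to a double bond, C1-C4 drops to a single bond and C7-C8 drops to a single bond. The one change is the group on C1, an atom that gains a bond. The cyanomethyl member has a methylene carbon on C1, and that carbon carries the cyano group. The cyclopropyl member has a three-membered carbon ring there, joined to C1 through one ring carbon. Each product is an aldehyde: C4 and O5 make the carbonyl, and C4 stays on C1. C1 keeps its group and is now bonded to C8, which holds the methyl group and a vinyl end, C7 double-bonded to C3. C1 and C8 are both drawn as stereocentres.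

The energies in both media rest on the geometries optimised in the gas phase; a gap is called only where it is larger than 1.0 kcal/mol; the zero of both barriers is the reactant at its lowest located minimum; electronic energy and the level B3LYP-D3(BJ)/def2-SVP hold for every barrier here.

In the gas phase one finds a barrier of 29.7 kcal/mol for the cyanomethyl member and of 29.0 kcal/mol for the cyclopropyl member: the two lie 0.7 kcal/mol apart, too close to call.

The cyanomethyl member's barrier stands at 28.5 kcal/mol and the cyclopropyl member's at 27.2 kcal/mol in a conductor-like polarizable continuum model of acetonitrile; the cyclopropyl member's is the lower by 1.3 kcal/mol.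

The barriers move by -1.2 kcal/mol for the cyanomethyl member and by -1.8 kcal/mol for the cyclopropyl member between the gas phase and the conductor-like model of acetonitrile; taken as the cyclopropyl member's barrier less the cyanomethyl member's, the gap is -0.7 kcal/mol in the gas phase and -1.3 kcal/mol in the conductor-like model of acetonitrile, a move of 0.6 kcal/mol.

Among 1,479 counted pairs that 1,517 reactions of the class form, the same change of medium moves a barrier by 1.3 kcal/mol in the median and a pair's gap by 0.4 kcal/mol, sizes without sign; eight of ten gaps move by 1.0 kcal/mol or less; 855 of the pairs have a gap that is called in the gas phase: in the conductor-like model of acetonitrile the order is kept in 730 of these, turned round in 1 and too close to call in 124; the count holds this pair too.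

With a further pair of the class in view, the estimate of the gap in the conductor-like model of acetonitrile is the gap in the gas phase, to within 1.0 kcal/mol in eight cases of ten; a barrier by itself moves by 1.3 kcal/mol in the median, at least twice as far as a gap (0.4 kcal/mol); the 1.0 kcal/mol comes from the spread of the gaps' moves and holds nothing of the error of the continuum model.

For this pair the gap's move is 0.6 kcal/mol: within the 1.0 kcal/mol of eight in ten; too close to call in the gas phase, the pair's order is called in the conductor-like model of acetonitrile: the cyclopropyl member has the lower barrier.

How often such an estimate holds was counted on some computed cases of the class; for further cases it may hold less often.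

Each member's transition state is a boat; the chair paths are not compared here.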